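`C/[CH:9]=[C:2](\C)C[N:1]=[C:8]=N`

Four bonds change in this step, C9-C8, C2-N1, C2-C9 and N1-C8, and the drawn reaction is `C/[CH:9]=[C:2](\C)C[N:1]=[C:8]=N>>[H]/N=[C:8]1/[N:1]2C[C:2]2(C)[CH:9]1C`. A carbon-carbon bond forms, a carbon-nitrogen bond forms, a carbon-carbon double bond becomes a single bond and a carbon-nitrogen double bond becomes a single bond: this step and the other members of its class, steps that start from one molecule, taken from a public data set and computed anew, share this pattern of bonds. Membership goes by the changing bonds and by which of them share an atom, not by what else the molecule bears; the largest member has 9 non-hydrogen atoms.

The starting molecule is an open-chain carbodiimide with a carbon-carbon double bond between C9 and C2. C9 bears one hydrogen and a methyl group. C2 bears a methyl group and a methylene carbon, and that methylene carbon links C2 to N1. N1 has a double bond to C8, the central carbon of the carbodiimide, and C8 also has a double bond to a terminal nitrogen that bears one hydrogen. Two bonds form in this step: C9-C8 joins C9 to the carbodiimide carbon, and C2-N1 joins C2 to the internal nitrogen. C2-C9 drops to a single bond, and N1-C8 drops to a single bond. In the product, C2-N1 is shared by two new rings: a three-membered ring closed through the methylene carbon and a four-membered ring holding C9 and C8. C8 carries its double bond to the terminal nitrogen outside the ring, N1 now bears three single bonds, and C9 bears its hydrogen and methyl group between two ring carbons.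

Electronic energies in the gas phase, barriers from the minimum at the reactant end of the path; both levels on geometries from B3LYP-D3(BJ)/def2-SVP. This step's barrier reads 52.7 kcal/mol at M06-2X/def2-TZVP and 50.0 kcal/mol at ωB97M-V/def2-TZVP, a move by -2.7 kcal/mol. Over 91 steps of the class, computed alike, that change has a median of -1.3 kcal/mol; its middle eight tenths run from -2.8 kcal/mol to +0.5 kcal/mol: this step lies inside that span. The class's median move, -1.3 kcal/mol, is smaller than the allowance, so it is the allowance that counts; for a next step of this class computed alike, add the class's median to its barrier at M06-2X/def2-TZVP and allow 1.8 kcal/mol either way for the barrier at ωB97M-V/def2-TZVP: of the steps counted, eight of ten or more bear that out. For this step the sum of 52.7 kcal/mol and the median is 51.4 kcal/mol; the barrier at ωB97M-V/def2-TZVP is 50.0 kcal/mol, 1.4 kcal/mol away, within the allowance; without the median the distance is 2.7 kcal/mol. The 91 steps counted include this step.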